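Two bonds have to be made in `COCc1ccc([C:9]#[N+:6][S-:2])cc1.Br[C:5]#[CH:3]>>COCc1ccc(-[c:9]2[n:6][s:2][c:5](Br)[cH:3]2)cc1`: C9-C3 and S2-C5. No bond is drawn as broken outright. C9-N6 and C3-C5 are triple bonds on the left, and both atom pairs stay joined on the right. C9 carries the aromatic ring with its methoxymethyl group, S2 is the end atom of the chain C9, N6, S2, C3 bears the hydrogen and C5 bears the bromine. C9, N6, S2, C5 and C3 make up the five-membered ring of the product.

As drawn, from left to right, this step is a 1,3-dipolar cycloaddition of a nitrile sulfide to an alkyne.

The saddle point and the minima on both sides were optimised at B3LYP-D3(BJ)/def2-SVP, and every other level discussed here is a single point on those geometries. How high does the saddle point stand above the two reactants? What does each of the other levels give for the same structures? How far does each of those barriers differ from the barrier at the level of the geometry?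

Unless something else is named, an energy here is an electronic energy at B3LYP-D3(BJ)/def2-SVP in the gas phase, and a barrier is counted from the separated molecules. For this saddle point, the calculation arrives at an 8.1 kcal/mol barrier in electronic energy above the separated molecules at B3LYP-D3(BJ)/def2-SVP in the gas phase. The single points begin with a 15.0 kcal/mol barrier in electronic energy above the separated molecules at B3LYP/6-31G(d)//B3LYP-D3(BJ)/def2-SVP in the gas phase. Next in the series stands a 15.0 kcal/mol barrier in electronic energy above the separated molecules at B3LYP/def2-SVP//B3LYP-D3(BJ)/def2-SVP in the gas phase. A further single point yields a 13.8 kcal/mol barrier in electronic energy above the separated molecules at M06-2X/def2-TZVP//B3LYP-D3(BJ)/def2-SVP in the gas phase. The series closes with a 12.0 kcal/mol barrier in electronic energy above the separated molecules at ωB97M-V/def2-TZVP//B3LYP-D3(BJ)/def2-SVP in the gas phase.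

Now the step as a whole, from the two reactants to the ring. On the optimised minima, the calculation assigns it a reaction energy of -83.9 kcal/mol in electronic energy between the separate, relaxed molecules of the two sides at B3LYP-D3(BJ)/def2-SVP in the gas phase. The single points on the same minima begin with a reaction energy of -77.8 kcal/mol in electronic energy between the separate, relaxed molecules of the two sides at B3LYP/6-31G(d)//B3LYP-D3(BJ)/def2-SVP in the gas phase. The next entry is a reaction energy of -76.4 kcal/mol in electronic energy between the separate, relaxed molecules of the two sides at B3LYP/def2-SVP//B3LYP-D3(BJ)/def2-SVP in the gas phase. Another single point supplies a reaction energy of -83.2 kcal/mol in electronic energy between the separate, relaxed molecules of the two sides at M06-2X/def2-TZVP//B3LYP-D3(BJ)/def2-SVP in the gas phase. The last of the series is a reaction energy of -90.2 kcal/mol in electronic energy between the separate, relaxed molecules of the two sides at ωB97M-V/def2-TZVP//B3LYP-D3(BJ)/def2-SVP in the gas phase.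

That leaves the shifts of the barrier, taken in the same order of levels. For the opening single point, going from B3LYP-D3(BJ)/def2-SVP to B3LYP/6-31G(d)//B3LYP-D3(BJ)/def2-SVP, in electronic energy in the gas phase, raises the barrier, counted from the separated molecules, by 6.9 kcal/mol. The dispersion term has a share of its own here: at B3LYP-D3(BJ)/def2-SVP, in electronic energy, the D3(BJ) dispersion term lowers the barrier, counted from the separated molecules, by 6.9 kcal/mol. For the next pair of levels, the account starts with this shift: going from B3LYP-D3(BJ)/def2-SVP to M06-2X/def2-TZVP//B3LYP-D3(BJ)/def2-SVP, in electronic energy in the gas phase, raises the barrier, counted from the separated molecules, by 5.7 kcal/mol. Finally, going from B3LYP-D3(BJ)/def2-SVP to ωB97M-V/def2-TZVP//B3LYP-D3(BJ)/def2-SVP, in electronic energy in the gas phase, raises the barrier, counted from the separated molecules, by 3.9 kcal/mol.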